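`N#CC[N:9]=[N+:4]=[N-:1].COC(=O)[CH:5]=[CH2:3]`

To track by label: which bonds among N9, N4, N1, C5 and C3 get made and broken in `N#CC[N:9]=[N+:4]=[N-:1].COC(=O)[CH:5]=[CH2:3]>>COC(=O)[C@@H:5]1[N:9](CC#N)[N:4]=[N:1][CH2:3]1`. As drawn, from left to right, this step is a 1,3-dipolar cycloaddition of an azide to an alkene. N9-C5 forms and N1-C3 forms: these are the two new bonds on the product side. No bond is lost outright. N9-N4 drops to a single bond, and C5-C3 drops to a single bond. Left side: the azide is a chain of three nitrogens, N9, N4 and N1, with N9 carrying a cyanomethyl group, N4 a formal plus charge and N1 a formal minus charge. The alkene is methyl acrylate: C5 holds the methyl ester group and one hydrogen, and C3 is the methylene end with two hydrogens. Right side: one molecule with no formal charges, whose ring of five atoms runs C5, N9, N4, N1, C3 and back to C5. N4 and N1 are doubly bonded in it. N9 has three single bonds: to C5, to N4 and to the cyanomethyl carbon. C5, with the ester group and a hydrogen, is now a stereocentre, drawn with one configuration; C3 is a ring methylene. Electronic energies in the gas phase are used throughout; a reaction energy is the difference between the separate, relaxed molecules of the two sides; only the level of the energy changes: the geometries are those of B3LYP-D3(BJ)/def2-SVP. For this step the calculation gives a reaction energy of -28.6 kcal/mol at B3LYP-D3(BJ)/def2-SVP and of -21.0 kcal/mol at B3LYP-D3(BJ)/def2-TZVP; that is a shift of +7.6 kcal/mol. For this class (636 counted steps), the median shift is +6.8 kcal/mol and eight of ten fall between +6.1 kcal/mol and +8.1 kcal/mol; this step, one of those counted, lies inside that span. Given a further step of the class, the reaction energy at B3LYP-D3(BJ)/def2-TZVP is estimated as the one at B3LYP-D3(BJ)/def2-SVP plus 6.8 kcal/mol, give or take 1.3 kcal/mol, as far as that span reaches from the median; the margin tells how well the one level can stand in for the other in this class, not how accurate either is. This step by the rule: -28.6 kcal/mol plus 6.8 kcal/mol comes to -21.8 kcal/mol; the calculation at B3LYP-D3(BJ)/def2-TZVP has -21.0 kcal/mol, 0.8 kcal/mol away, inside the margin.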